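`Fc1ccc(/[CH:6]=[CH:3]\[CH2:2][O:1][C:8]#[N:9])cc1`

I start with what the drawing gives me. O1 sits on C2, a methylene carbon, and on its other side it carries C8, the carbon of the cyano group. N9 is the nitrogen at the end of that group. C2 is joined to C3, and C3 is double-bonded to C6. C6 carries the fluorophenyl ring, so the aryl group stands right on one reacting carbon.

Now I write the step out: `Fc1ccc(/[CH:6]=[CH:3]\[CH2:2][O:1][C:8]#[N:9])cc1>>Fc1ccc([C@@H:6]([N:9]=[C:8]=[O:1])[CH:3]=[CH2:2])cc1`.

As drawn, from left to right, this step is a [3,3]-sigmatropic rearrangement of an allylic cyanate or thiocyanate to an isocyanate or isothiocyanate.

I read the changes off the two sides. N9-C6 forms and O1-C2 breaks. C3-C6 drops to a single bond, C2-C3 and O1-C8 rise to double bonds, and C8-N9 drops from a triple to a double bond. The reacting atoms form a ring of six atoms at the transition state.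

What should this cost? The forecaster reasoned that the new bond forms at a benzylic carbon. It reasoned that the aryl ring could delocalize cationic character on the allyl fragment. That should ease the barrier. The forecaster expected the cumulated isocyanate to be much more stable than the cyanate. The forecaster thought the lost conjugation between the vinyl group and the ring would temper that gain.

I need a convention before I place any energy.

The setting, unless another is named: electronic energy, ωB97M-V/def2-TZVP//B3LYP-D3(BJ)/def2-SVP, the gas phase, with a barrier measured from the reactant at its lowest located minimum.

I begin with the bare saddle point, where the calculation gives a 19.0 kcal/mol barrier above the reactant at its lowest located minimum, in electronic energy at ωB97M-V/def2-TZVP//B3LYP-D3(BJ)/def2-SVP in the gas phase.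

The blind forecast of 22.0 kcal/mol for the barrier in electronic energy above the reactant at its lowest located minimum at ωB97M-V/def2-TZVP//B3LYP-D3(BJ)/def2-SVP in the gas phase lies 3.0 kcal/mol over the calculated value.

Zero-point energy is my next correction, and with it I have a 17.5 kcal/mol barrier above the reactant at its lowest located minimum, in electronic energy with zero-point energy at ωB97M-V/def2-TZVP//B3LYP-D3(BJ)/def2-SVP in the gas phase.

The enthalpy of activation is the heat content of the saddle point minus that of the reactant, with the vibrational and thermal energy included beside the electronic energy.

For this kind of energy I write down a 17.3 kcal/mol barrier above the reactant at its lowest located minimum, in enthalpy at ωB97M-V/def2-TZVP//B3LYP-D3(BJ)/def2-SVP in the gas phase.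

Free energy comes after that, and I take an 18.4 kcal/mol barrier above the reactant at its lowest located minimum, in free energy (harmonic, 1 atm) at ωB97M-V/def2-TZVP//B3LYP-D3(BJ)/def2-SVP in the gas phase.

I treat the low modes separately now and get an 18.0 kcal/mol barrier above the reactant at its lowest located minimum, in free energy (low modes after Grimme, 1 atm) at ωB97M-V/def2-TZVP//B3LYP-D3(BJ)/def2-SVP in the gas phase.

Then I switch the standard state and note an 18.4 kcal/mol barrier above the reactant at its lowest located minimum, in free energy (harmonic, 1 M) at ωB97M-V/def2-TZVP//B3LYP-D3(BJ)/def2-SVP in the gas phase.

With the low modes treated the same way, I note an 18.0 kcal/mol barrier above the reactant at its lowest located minimum, in free energy (low modes after Grimme, 1 M) at ωB97M-V/def2-TZVP//B3LYP-D3(BJ)/def2-SVP in the gas phase.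

Now I follow the step to its end.

The path closes with a -25.9 kcal/mol reaction energy between the minima at the two ends of the path, in electronic energy at ωB97M-V/def2-TZVP//B3LYP-D3(BJ)/def2-SVP in the gas phase.

The geometry method gives a -28.6 kcal/mol reaction energy between the minima at the two ends of the path, in electronic energy at B3LYP-D3(BJ)/def2-SVP in the gas phase.

I also have a -25.1 kcal/mol reaction energy between the reactant and the product, each at its lowest located minimum, in electronic energy at ωB97M-V/def2-TZVP//B3LYP-D3(BJ)/def2-SVP in the gas phase.

As for the overall energy change, the blind forecast of -12.0 kcal/mol for the reaction energy in electronic energy between the reactant and the product, each at its lowest located minimum at ωB97M-V/def2-TZVP//B3LYP-D3(BJ)/def2-SVP in the gas phase lies 13.1 kcal/mol over the calculated value.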